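`CC(C)(C)c1ccc[c:7]([N+:8]#[C-:9])c1`

Look at C7, a carbon of a benzene ring of six carbon atoms. It carries the isocyano group: nitrogen N8 is bonded directly to C7, and the terminal carbon C9 is bonded to N8. What stands next to C7? Two ring carbons, each bearing a hydrogen, and one of those two is also bonded to the ring carbon that carries the tert-butyl group. So the tert-butyl group is meta to the isocyano group, and none of its bonds takes part in the change.

Here is the reaction as drawn: `CC(C)(C)c1ccc[c:7]([N+:8]#[C-:9])c1>>CC(C)(C)c1ccc[c:7]([C:9]#[N:8])c1`. What can you read off it? In the reactant N8 bears a formal plus charge, C9 a formal minus charge, and a triple bond joins the two. In the product neither atom bears a formal charge, the triple bond is still there, and N8 is the terminal atom of a cyano group. Which atom is bonded to C7 in the product? C9. The group keeps its two atoms and swaps which of them is bonded to the ring. C9 is bonded to N8 alone in the reactant and to both N8 and C7 in the product. For N8 it is the reverse: C7 and C9 in the reactant, C9 alone in the product.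

How many bonds change, then? Two: C7-N8 breaks and C7-C9 forms. Every other bond, in the ring and in the tert-butyl group, is drawn the same on both sides. Nothing else enters the drawn reaction: one molecule goes in and one isomer comes out. How high is the barrier to this exchange of bonds?

Energies are electronic, at B3LYP-D3(BJ)/def2-SVP; the barrier is counted from the minimum at the reactant end of the path; each number in a solvent rests on single points at the gas-phase geometries and is set against the gas phase; 0.5 kcal/mol or less counts as about the same. The calculation gives this rearrangement a barrier of 42.1 kcal/mol in the gas phase. The conductor-like model raises the barrier by 0.1 kcal/mol in acetonitrile and raises it by 0.1 kcal/mol in toluene: both count as about the same as in the gas phase. SMD lowers the barrier by 0.7 kcal/mol in acetonitrile and lowers it by 0.4 kcal/mol in toluene: the second counts as about the same as in the gas phase. For acetonitrile SMD leaves the barrier 0.8 kcal/mol below the conductor-like model's, the larger of the two gaps between the models.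

Charges are IAO charges. The labelled atoms are C7, the ring carbon, N8, the nitrogen of the isocyano group, and C9, its terminal carbon; in this step C7-N8 breaks and C7-C9 forms. The labelled atoms bear about as much charge, whatever its sign, at the transition state as at the reactant end of the path. Take 100 steps computed alike whose labelled atoms bear about as much charge, signs aside, at the transition state: acetonitrile in the conductor-like model lowers the barrier in 54 of them, leaves it about the same in 33 and raises it in 13; this step is among the 33 with about the same barrier; in SMD acetonitrile lowers this step's barrier.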